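How high a barrier separates the two sides of this step: `c1cc(O)c(cc1/C=C/C(=O)N(c1[c:3]c(C)ccc1O)C[CH:9]=[CH2:2])O>>[CH2:2][C@H:9]1[c:3]2c(ccc(O)c2N(C1)C(=O)/C=C/c1ccc(c(c1)O)O)C`? Read left to right, the step is a five-membered ring closure by an aryl radical onto an allyl group.

In the reactant, C3 is the ring carbon that bears the radical centre and no hydrogen. It stands between the carbon carrying the methyl group and the carbon carrying nitrogen, and the other neighbour of that nitrogen-bearing carbon holds a hydroxyl group. The nitrogen has two further substituents: a carbonyl group, joined through a second alkene to a dihydroxyphenyl ring, and the allyl group. In the allyl group, C9 is the inner alkene carbon, attached to the methylene group on nitrogen, and C2 is the terminal carbon. One bond forms, C9-C3. C2-C9 becomes a single bond, and in the product the unpaired electron sits on C2, a methylene group attached to the new ring at C9.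

How close do C3 and C9 stand at the transition state? What length does C2-C9 have there, compared with the two minima? The optimised structures show C9-C3 at 2.28 Å in the transition state, against C9-C3 measuring 1.53 Å at the path's product end. The alkene bond appears as C2-C9 measuring 1.32 Å at the path's reactant end, C2-C9 measuring 1.35 Å at the saddle point and C2-C9 measuring 1.48 Å at the path's product end.

For the energies, the zero is the minimum at the start of the path, with gas-phase free energy (low modes treated after Grimme, at 298 K and 1 atm). OrbMol v2 (a neural network potential) yielded both geometries and energies. The ring closure requires a 3.5 kcal/mol barrier. What is the balance of the step as a whole? The computation returns a reaction energy that comes to -30.6 kcal/mol between the minima at either end. The path began from one initial conformer. The potential stands in for ωB97M-V in def2-TZVPD.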